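Two small molecules stand on the left of this step. In `C[Se:2]c1ccccn1` the selenium atom Se2 carries a methyl group and a pyridine ring, bound at the ring carbon next to the ring nitrogen. In `C[C:3](=[O:9])[O:5][OH:7]` the oxygen O7 carries H7 and is bonded to O5; O5 is bonded to the carbonyl carbon C3, which also bears the carbonyl oxygen O9 and a methyl group. The step as drawn is `C[Se:2]c1ccccn1.C[C:3](=[O:9])[O:5][OH:7]>>C[Se@:2](c1ccccn1)=[O:7].C[C:3]([OH:9])=[O:5]`. The step drawn here, read from left to right, is an oxidation of a selenide to the selenoxide by a peracid. Se2-O7 and H7-O9 form, while O7-H7 and O7-O5 break, so O7 passes from the peracid to selenium and H7 passes from O7 to O9.

What should happen can be argued from these structures alone. The forecaster reasoned that the lone pair on Se2 would attack O7. The forecaster expected Se2-O7 to change before O7-O5, because the peroxide bond should break in response to the new bond. The forecaster expected the proton shift to O9 to come once O7-O5 was essentially gone, so that the path would run in two stages. The forecaster judged that the transition state should be central, because O7-O5 would have to lengthen considerably before the saddle point. The forecaster guessed a barrier from the selenide as a good nucleophile and the peracid as activated by its carbonyl group.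

Now to the calculation. Energies are given in electronic energy at B3LYP-D3(BJ)/def2-SVP in the gas phase, unless something else is named, and a barrier is counted from the complex of the two partners. The bond orders are of Wiberg's kind, in the IAO basis. With Se2, O7, O5, H7 and O9 in view, 2% into the stretch of the path in which the bonds change, the electronic energy at B3LYP-D3(BJ)/def2-SVP in the gas phase stands at 8.8 kcal/mol above the complex of the two partners; Se2-O7 is 2.61 Å long (bond order 0.10), H7-O9 is 1.83 Å long (0.08), O7-H7 is 0.99 Å long (0.76), O7-O5 is 1.49 Å long (0.88).

Where along the stretch does the transition state lie? The transition state comes at 31% of the stretch of the path in which the bonds change. The blind forecast that the transition state would be central does not hold: the four forming and breaking bonds have made 22% of their change in bond order at the transition state, on average: by that measure (under 40% early, over 60% late) it is early; where it lies on the way, in per cent of the stretch, is another measure.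

How high is that saddle point? The calculation gives a 20.9 kcal/mol barrier in electronic energy above the complex of the two partners at ωB97M-V/def2-TZVP//B3LYP-D3(BJ)/def2-SVP in the gas phase. The path's own figure is a 12.8 kcal/mol barrier in electronic energy above the complex of the two partners at B3LYP-D3(BJ)/def2-SVP in the gas phase. The blind forecast of 12.0 kcal/mol for the barrier in electronic energy above the complex of the two partners at B3LYP-D3(BJ)/def2-SVP in the gas phase lies 0.8 kcal/mol under the calculated value and counts as a hit.

Do the bonds change together or one after the other? Along the path Se2-O7 changes before H7-O9, and along the path O7-H7 lags behind O7-O5. For the proton H7, along the path H7-O9 and O7-H7 change together. As for Se2-O7 and O7-O5, the blind forecast that Se2-O7 would change before O7-O5 along the path stays open: the calculation does not settle it. The forecast that the path would run in two stages does not hold: along the path the bonds change in one stage.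

Returning to O7 and its bonds, 74% into the stretch of the path in which the bonds change, the electronic energy at B3LYP-D3(BJ)/def2-SVP in the gas phase stands at 4.1 kcal/mol above the complex of the two partners; Se2-O7 is 1.89 Å long (bond order 0.83), H7-O9 is 1.60 Å long (0.20), O7-H7 is 1.05 Å long (0.65), O7-O5 is 2.22 Å long (0.14). The point at 74% of that stretch is not the path's end: its energy stands 40.8 kcal/mol above the minimum at the product end of the path. For the whole step the calculation finds a reaction energy in electronic energy between the minima at the two ends of the path at B3LYP-D3(BJ)/def2-SVP in the gas phase that comes to -36.7 kcal/mol.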